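`CC(C)(C)/[CH:3]=[CH:2]/[CH2:9][N:8]=[N+:1]=[N-:7]>>CC(C)(C)[C@@H:3]([CH:2]=[CH2:9])[N:7]=[N+:1]=[N-:8]`

`Clc1ccc(/[CH:3]=[CH:2]/[CH2:9][N:8]=[N+:1]=[N-:7])cc1>>Clc1ccc([C@@H:3]([N:7]=[N+:1]=[N-:8])[CH:2]=[CH2:9])cc1`

As drawn, from left to right, either reaction is a [3,3]-sigmatropic shift of an allylic azide (Winstein rearrangement).

Constant in the tert-butyl member and the 4-chlorophenyl member: an open allyl chain of three carbons, C9, C2 and C3, with a trans double bond between C2 and C3 and a methylene at C9. The azide hangs on that methylene through N8; N1 is its central nitrogen and N7 its terminal one.

The bond changes are the same in both reactions. N7-C3 forms and N8-C9 breaks. C9-C2 rises to a double bond, and C2-C3 drops to a single bond. The azide's two ends swap roles: N7 ends up bound to carbon, and N8 ends up terminal.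

The one changed group stands on C3: a tert-butyl group in the tert-butyl member, a 4-chlorophenyl group in the 4-chlorophenyl member. Either way it sits directly on an atom that gains a bond, at the other end of the allyl chain from C9.

Each product has a terminal vinyl unit made of C2 and C9. Its C3 is a stereocentre carrying hydrogen, the vinyl unit, the azide and the varied group.

The barriers are told at B3LYP-D3(BJ)/def2-SVP, in the gas phase, all of them; at 1.0 kcal/mol or less a gap counts as too close to call; both kinds of energy rest on the geometries computed at B3LYP-D3(BJ)/def2-SVP, and the harmonic frequencies are computed there too; for either member a barrier is the height above the reactant at its lowest located minimum; 298.15 K and 1 atm, ideal gas, are the conditions of the free energies.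

The tert-butyl member comes to a barrier of 23.5 kcal/mol in electronic energy, the 4-chlorophenyl member to one of 25.3 kcal/mol: the two lie 1.8 kcal/mol apart, and the tert-butyl member has the lower barrier.

For the tert-butyl member the barrier in free energy is 24.1 kcal/mol, for the 4-chlorophenyl member it is 25.2 kcal/mol: the tert-butyl member has the lower one, by 1.1 kcal/mol.

The tert-butyl member's barrier moves by +0.6 kcal/mol from electronic energy to free energy, the 4-chlorophenyl member's by -0.1 kcal/mol; the gap, the 4-chlorophenyl member's barrier less the tert-butyl member's, goes from +1.8 kcal/mol to +1.1 kcal/mol: a move of 0.7 kcal/mol.

Across 106 counted pairs of 82 reactions in this class, the same change of the kind of energy moves a barrier by 0.1 kcal/mol in the median and a pair's gap by 0.3 kcal/mol, sizes without sign; eight of ten gaps move by 0.6 kcal/mol or less; where the gap is called in electronic energy, in 92 pairs, the order holds in free energy in 87, turns in none and is too close to call in 5; this pair is among those counted.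

Where a further pair of the class comes in, what the gap is in electronic energy serves as the estimate in free energy, and 0.6 kcal/mol is what eight of ten keep within; the barriers themselves move no further in this class: 0.1 kcal/mol in the median against 0.3 kcal/mol; these numbers are on the change of the kind of energy alone, not on how true the harmonic treatment is.

This pair's gap moves by 0.7 kcal/mol, beyond the 0.6 kcal/mol that eight of ten keep; and the order stands: the lower barrier is the tert-butyl member's in electronic energy and in free energy.

How often such an estimate holds was counted on some computed cases of the class; for further cases it may hold less often.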